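In `COc1ccccc1[N:5]=[N+:1]=[N-:8].C[C:6]#[C:3]Br>>COc1ccccc1-[n:5]1[n:1][n:8][c:3](Br)[c:6]1C`, the bonds that have to be made are N5-C6 and N8-C3, and no bond drawn in the two reactants is broken outright. As drawn, from left to right, this step is a 1,3-dipolar cycloaddition of an azide to an alkyne.

What does the azide bring to these bonds? The azide `COc1ccccc1[N:5]=[N+:1]=[N-:8]` is a chain of three nitrogen atoms. N5 is the end attached to the benzene ring, N1 is the middle atom with the formal positive charge, and N8 is the free end with the formal negative charge. The six-membered benzene ring has a methoxy group on the carbon next to the one that bears N5, the ortho position.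

What does the second molecule bring? The alkyne `C[C:6]#[C:3]Br` has C6 and C3 joined by a triple bond. C6 carries a methyl group and C3 carries a bromine atom, and neither alkyne carbon bears a hydrogen.

Which end meets which carbon? N5, the end with the aryl group, is joined to C6, the carbon with the methyl group. N8, the free end, is joined to C3, the carbon with the bromine atom.

Which drawn bonds are altered without being lost? N5-N1 and N1-N8 are drawn double in the azide, and C6-C3 is drawn triple in the alkyne. In the product all of these are bonds of an aromatic ring.

What is new in the product? `COc1ccccc1-[n:5]1[n:1][n:8][c:3](Br)[c:6]1C` contains a five-membered triazole ring of N5, N1, N8, C3 and C6. N5 bears the aryl group, C3 the bromine atom and C6 the methyl group, while N1 and N8 carry no substituent and no formal charge.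

Barriers from the separated molecules, in electronic energy, in the gas phase, on geometries optimised at B3LYP-D3(BJ)/def2-SVP.

This step's barrier is 23.3 kcal/mol at M06-2X/def2-TZVP and 19.9 kcal/mol at ωB97M-V/def2-TZVP: it moves by -3.4 kcal/mol. The 125 steps of its class computed alike show -2.7 kcal/mol in the median for that change, eight of ten between -3.2 kcal/mol and -2.3 kcal/mol: this step lies under the lower end of that span. A next step of this class computed alike: its barrier at M06-2X/def2-TZVP plus the class's median, give or take 0.5 kcal/mol, is what to expect at ωB97M-V/def2-TZVP: it held in eight of ten or more of these steps. For this step the sum did not come within the allowance: 20.6 kcal/mol, 0.7 kcal/mol from its barrier at ωB97M-V/def2-TZVP.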